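In `C[C:4](/[CH:7]=[C:6](/c1ccccc1)[CH:2]=[CH2:8])=[C:3]=O>>C[C:4]1=[CH:7][C:6](c2ccccc2)=[CH:2][CH2:8][C:3]1=O`, the two ends of the open chain are the ketene carbon C3, which bears the oxygen and is double-bonded to C4, and the methylene end C8, which bears two hydrogens and is double-bonded to C2. The step drawn here, read from left to right, is a six-electron ring closure of a dienylketene to a cyclohexa-2,4-dienone. Beside the ketene carbon, C4 carries a methyl group and is singly bonded to C7. C7 bears one hydrogen and is double-bonded to C6, which carries the phenyl group and is singly bonded to C2, a carbon with one hydrogen. C3-C8 forms and closes a six-membered ring of C3, C4, C7, C6, C2 and C8. C3-C4 drops to a single bond, and C4-C7 rises to a double bond. C7-C6 drops to a single bond, and C6-C2 rises to a double bond. C2-C8 drops to a single bond. In `C[C:4]1=[CH:7][C:6](c2ccccc2)=[CH:2][CH2:8][C:3]1=O`, the carbonyl carbon C3 has C4 and the methylene carbon C8 as its ring neighbours. No structure was relaxed in a solvent model: each such model acts on the gas-phase geometries as they are; the level is B3LYP-D3(BJ)/def2-SVP throughout, and the kind of energy is electronic; the zero of every barrier is the minimum at the reactant end of the path. This step's barrier is 6.2 kcal/mol in the gas phase and 6.0 kcal/mol in a conductor-like polarizable continuum model of toluene, a shift of -0.2 kcal/mol with the change of medium. In the class as counted, 67 steps, the median shift of the barrier is -0.2 kcal/mol; eight of ten lie between -0.3 kcal/mol and -0.1 kcal/mol; this step is one of the counted; it lies within that span. When a further step of the class is taken up, take 0.2 kcal/mol off its barrier in the gas phase to estimate the one in the conductor-like model of toluene; that estimate has a margin of 0.1 kcal/mol, the span's greatest distance from the median; that margin is on the change of medium alone. For the step at hand, 6.2 kcal/mol less 0.2 kcal/mol gives 6.0 kcal/mol, the very value computed in the conductor-like model of toluene, to the tenth; without the 0.2 kcal/mol of the rule the gap is 0.2 kcal/mol.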